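`O=c1o[cH:7][cH:5][cH:6][c:2]1F.[CH:9]#[CH:8]>>O=C1O[C@H:7]2[CH:5]=[CH:6][C@:2]1(F)[CH:9]=[CH:8]2`

`O=c1o[cH:7][cH:5][cH:6][c:2]1F.c1ccc([C:8]#[CH:9])nc1>>O=C1O[C@H:7]2[CH:5]=[CH:6][C@:2]1(F)[CH:9]=[C:8]2c1ccccn1`

Read from left to right, both reactions drawn here are of one class: each is a Diels-Alder reaction of a 2-pyrone with an alkyne.

One atom carries the whole change between the two drawings: C8 holds a hydrogen in the hydrogen member and a 2-pyridyl group in the 2-pyridyl member. The pyrone is the same in both, a six-membered lactone ring with the ring oxygen on one side of the carbonyl carbon and C2, which bears a fluorine, on the other. C7 is the ring carbon bonded to the ring oxygen, and C5 and C6 link it to C2. The partner in the hydrogen member is plain acetylene, with a hydrogen on each of C8 and C9. In the 2-pyridyl member the partner is a terminal alkyne: C9 bears a hydrogen, and C8 is bonded to the pyridine ring at the carbon next to the ring nitrogen. The changed group stands directly on a reacting atom. In both members two bonds form, C2-C9 and C7-C8, and no bond breaks. C5-C6 rises to a double bond, and C2-C6 and C5-C7 each drop to a single bond. C8-C9 is drawn triple in the alkyne and double in the product. Each product is a bridged lactone with C2 and C7 as bridgeheads, joined by three bridges of two atoms each: C5 and C6, C8 and C9, and the carbonyl carbon and ring oxygen. The fluorine stands on bridgehead C2, and in the 2-pyridyl member's product the pyridine ring stands on C8, next to bridgehead C7.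

Each structure is optimised at B3LYP-D3(BJ)/def2-SVP, and the harmonic frequencies are computed on it at the same level; both members' barriers are counted from the separated molecules; no lower barrier is named where the two lie within 1.0 kcal/mol; the barriers are given at B3LYP-D3(BJ)/def2-SVP, in the gas phase, all of them; 298.15 K and 1 atm, ideal gas, are the conditions of the free energies; two freely moving molecules have become one body at the saddle point, which trades translation and rotation for vibration, and the free energy counts this trade where the electronic energy does not.

For the hydrogen member the barrier in electronic energy is 17.4 kcal/mol, for the 2-pyridyl member it is 13.5 kcal/mol; the 2-pyridyl member's is the lower by 3.9 kcal/mol.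

The hydrogen member comes to a barrier of 28.9 kcal/mol in free energy, the 2-pyridyl member to one of 26.9 kcal/mol: the two lie 2.0 kcal/mol apart, and the 2-pyridyl member has the lower barrier.

From electronic energy to free energy the hydrogen member's barrier moves by +11.5 kcal/mol and the 2-pyridyl member's by +13.4 kcal/mol; the gap between the two, counted as the 2-pyridyl member's barrier less the hydrogen member's, changes from -3.9 kcal/mol to -2.0 kcal/mol, by 1.9 kcal/mol.

Across 533 counted pairs of 315 reactions in this class, a gap moves by 0.6 kcal/mol in the median where a barrier moves by 13.3 kcal/mol (sizes alone), and by 1.9 kcal/mol or less in eight pairs of ten; the order that is called in electronic energy, in 344 pairs, stands in free energy in 265, is turned round in 4 and is too close to call in 75; the count takes in this pair too.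

Should a further pair of this class come up, the gap in free energy is estimated as the gap in electronic energy, plus or minus 1.9 kcal/mol in eight cases of ten; the barriers themselves move at least twice as far: 13.3 kcal/mol in the median against 0.6 kcal/mol; these numbers are on the change of the kind of energy alone, not on how true the harmonic treatment is.

The gap of this pair moves by 1.9 kcal/mol, which lies within the 1.9 kcal/mol that covers eight cases of ten; the pair's order holds: the 2-pyridyl member has the lower barrier in electronic energy and in free energy.

How often such an estimate holds was counted on some computed cases of the class; for further cases it may hold less often.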